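`C[Si](C)(C)[C:4](C)=[C:2]=O.[CH2:8]=[O:5]`

What sits on the reacting atoms? C4 carries a methyl group and a trimethylsilyl group and is double-bonded to C2, and C2 carries one oxygen besides. The partner is formaldehyde, `[CH2:8]=[O:5]`, with C8 as a methylene end double-bonded to O5. In the product `C[C@@:4]1([Si](C)(C)C)[CH2:8][O:5][C:2]1=O` the four atoms C4, C2, O5 and C8 make up a four-membered ring, and the oxygen on C2 stands outside that ring. Two bonds form, C4-C8 and C2-O5. C4-C2 drops to a single bond, and C8-O5 drops to a single bond.

A barrier for this step is a barrier at some level, so what was located, and where? The saddle point and the minima on both sides were optimised at B3LYP-D3(BJ)/def2-SVP, and every other level here is a single point on those geometries. Three questions stay open. How high is the barrier at each level? What is the reaction energy at each? How far does each barrier lie from the value at the geometry's own level? The level is B3LYP-D3(BJ)/def2-SVP in the gas phase and the energies are given in electronic energy, unless something else is named; a barrier is counted from the separated molecules.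

Begin with the reference: the geometry's own level brings a 24.8 kcal/mol barrier in electronic energy above the separated molecules at B3LYP-D3(BJ)/def2-SVP in the gas phase. What do the other levels say? The calculation has a 24.4 kcal/mol barrier in electronic energy above the separated molecules at M06-2X/6-31G(d)//B3LYP-D3(BJ)/def2-SVP in the gas phase for one of a pair of levels sharing a functional. The other member of that pair shows a 26.0 kcal/mol barrier in electronic energy above the separated molecules at M06-2X/6-311+G(d,p)//B3LYP-D3(BJ)/def2-SVP in the gas phase. A second pair opens with a 21.6 kcal/mol barrier in electronic energy above the separated molecules at PBE0-D3(BJ)/def2-SVP//B3LYP-D3(BJ)/def2-SVP in the gas phase. Its other member shows a 23.0 kcal/mol barrier in electronic energy above the separated molecules at PBE0-D3(BJ)/def2-TZVP//B3LYP-D3(BJ)/def2-SVP in the gas phase. The remaining level brings a 27.8 kcal/mol barrier in electronic energy above the separated molecules at ωB97X-D/def2-TZVP//B3LYP-D3(BJ)/def2-SVP in the gas phase.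

And the two ends of the step, what separates them? The geometry's own level has a reaction energy in electronic energy between the separate, relaxed molecules of the two sides at B3LYP-D3(BJ)/def2-SVP in the gas phase that comes to -31.8 kcal/mol. The first pair opens with a reaction energy in electronic energy between the separate, relaxed molecules of the two sides at M06-2X/6-31G(d)//B3LYP-D3(BJ)/def2-SVP in the gas phase that comes to -36.0 kcal/mol. Its other member shows a reaction energy in electronic energy between the separate, relaxed molecules of the two sides at M06-2X/6-311+G(d,p)//B3LYP-D3(BJ)/def2-SVP in the gas phase that comes to -31.2 kcal/mol. The second pair opens with a reaction energy in electronic energy between the separate, relaxed molecules of the two sides at PBE0-D3(BJ)/def2-SVP//B3LYP-D3(BJ)/def2-SVP in the gas phase that comes to -40.2 kcal/mol. Its other member shows a reaction energy in electronic energy between the separate, relaxed molecules of the two sides at PBE0-D3(BJ)/def2-TZVP//B3LYP-D3(BJ)/def2-SVP in the gas phase that comes to -35.1 kcal/mol. The remaining level brings a reaction energy in electronic energy between the separate, relaxed molecules of the two sides at ωB97X-D/def2-TZVP//B3LYP-D3(BJ)/def2-SVP in the gas phase that comes to -31.4 kcal/mol.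

That leaves the last question: which way, and by how much, does each barrier stand from the reference? Taking the levels in the same order, set against B3LYP-D3(BJ)/def2-SVP, M06-2X/6-31G(d)//B3LYP-D3(BJ)/def2-SVP moves the barrier, counted from the separated molecules, by 0.4 kcal/mol, which counts as about the same, both in electronic energy in the gas phase. Within that pair, set against B3LYP-D3(BJ)/def2-SVP, M06-2X/6-311+G(d,p)//B3LYP-D3(BJ)/def2-SVP raises the barrier, counted from the separated molecules, by 1.2 kcal/mol, both in electronic energy in the gas phase. Turning to the second pair, set against B3LYP-D3(BJ)/def2-SVP, PBE0-D3(BJ)/def2-SVP//B3LYP-D3(BJ)/def2-SVP lowers the barrier, counted from the separated molecules, by 3.3 kcal/mol, both in electronic energy in the gas phase. With its other basis set, set against B3LYP-D3(BJ)/def2-SVP, PBE0-D3(BJ)/def2-TZVP//B3LYP-D3(BJ)/def2-SVP lowers the barrier, counted from the separated molecules, by 1.8 kcal/mol, both in electronic energy in the gas phase. For the remaining level, set against B3LYP-D3(BJ)/def2-SVP, ωB97X-D/def2-TZVP//B3LYP-D3(BJ)/def2-SVP raises the barrier, counted from the separated molecules, by 2.9 kcal/mol, both in electronic energy in the gas phase.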